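`N#C[C:5]#[N+:7][O-:2].CO/[CH:3]=[CH:9]/[N+](=O)[O-]`

I start with the ring. Five atoms carry the change: O2, N7 and C5 from `N#C[C:5]#[N+:7][O-:2]`, C3 and C9 from `CO/[CH:3]=[CH:9]/[N+](=O)[O-]`. Closed up, they make the five-membered ring of `CO[C@H:3]1[O:2][N:7]=[C:5](C#N)[C@@H:9]1[N+](=O)[O-]`.

I read the first partner. C5 bears a cyano group and is drawn with a triple bond to N7. N7 has a formal positive charge, O2 a formal negative one. Now the second partner. C3 bears the methoxy group. C9 bears the nitro group. A double bond is drawn between them.

Now the bonds. C5-C9 forms. O2-C3 forms. That gives two new bonds, one at each end of the three-atom unit. C5-N7 drops to a double bond. C9-C3 drops to a single bond. The product keeps the cyano group on C5, the nitro group on C9 and the methoxy group on C3.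

My questions. Where on the path does the transition state lie? How high is it? Do the two new bonds change together or one after the other? I voice no answer yet. I walk the path.

I need conventions before any number. On energy: energies are given in electronic energy at B3LYP-D3(BJ)/def2-SVP in the gas phase, unless something else is named, and a barrier is counted from the complex of the two partners. On bonding: the bond orders are of Wiberg's kind, in the IAO basis.

I begin near the reactant end of the stretch and look at the two gaps, carbon to carbon and oxygen to carbon. In the calculation, 25% into the stretch of the path in which the bonds change, the electronic energy at B3LYP-D3(BJ)/def2-SVP in the gas phase stands at 14.9 kcal/mol above the complex of the two partners; C5-C9 is 2.21 Å long (bond order 0.27), O2-C3 is 2.42 Å long (0.16).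

Where is the saddle point? Computed, the transition state comes at 26% of the stretch of the path in which the bonds change. And by bond change, judged by how far the bond changes have come, the transition state is early.

How high is it? The path's own top corresponds to a 14.9 kcal/mol barrier in electronic energy above the complex of the two partners at B3LYP-D3(BJ)/def2-SVP in the gas phase. Single-point energies on the same geometries give a 16.9 kcal/mol barrier in electronic energy above the complex of the two partners at ωB97M-V/def2-TZVP//B3LYP-D3(BJ)/def2-SVP in the gas phase.

Next I go to the product end. There I look at the same two contacts again, and at where the energy stands. The optimised path shows that 96% into the stretch of the path in which the bonds change, the electronic energy at B3LYP-D3(BJ)/def2-SVP in the gas phase stands at 26.5 kcal/mol below the complex of the two partners; C5-C9 is 1.52 Å long (bond order 0.96), O2-C3 is 1.64 Å long (0.75).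

The reader can set the two points side by side. I do not join them myself.

One question is left, the sequence of the two new bonds. I take each bond by its own midpoint. For the carbon-carbon bond, C5-C9 is half changed at 39% of the stretch of the path in which the bonds change. For the oxygen-carbon bond, O2-C3 is half changed at 59% of that stretch. Is there a break in the course of the change? As the calculation has it, along the path the bonds change in one stage. On the sequence itself, along the path C5-C9 changes before O2-C3.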